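`CC(C)=[S:5].CC(C)[C:6](=[O:4])[O:1][OH:3]`

Start with what is drawn and trust nothing else yet. The sulfur S5 is doubly bonded to a carbon that carries two methyl groups. On the other partner an isopropyl group sits on the carbonyl carbon C6, which also bears the carbonyl oxygen O4 and the peroxy oxygen O1; O1 is joined to O3, and O3 carries H3. The step as drawn is `CC(C)=[S:5].CC(C)[C:6](=[O:4])[O:1][OH:3]>>CC(C)=[S:5]=[O:3].CC(C)[C:6]([OH:4])=[O:1]`. As drawn, from left to right, this step is an oxidation of a thiocarbonyl compound at sulfur to a sulfine (a thiocarbonyl oxide) by a peracid. Four bonds are at stake: S5-O3 forms, H3-O4 forms, O3-H3 breaks and O3-O1 breaks.

From the structures alone one would expect S5 to be a very good nucleophile toward O3. A low barrier should go with such a nucleophile. The forecaster reasoned that a weak oxygen-oxygen bond would give way to a strong sulfur-oxygen bond. It concluded that a strongly exothermic transfer should have an early transition state. The forecaster assumed that O3 would turn acidic only once it had largely bonded to sulfur. It expected O3-H3 to loosen at the outset and H3-O4 to complete afterwards. The forecaster pictured a path in two stages, the heavy-atom shift and then the proton shift.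

Now to the calculation. Here the level is B3LYP-D3(BJ)/def2-SVP in the gas phase, energies are told in electronic energy and a barrier is measured from the complex of the two partners, save where something else is named. By bond order is meant the Wiberg bond order in the IAO basis.

What do the four bonds look like at the opening of the stretch? At 1% of the stretch of the path in which the bonds change, the electronic energy at B3LYP-D3(BJ)/def2-SVP in the gas phase is 8.3 kcal/mol above the complex of the two partners, with S5-O3 at 2.68 Å (bond order 0.06), H3-O4 at 1.87 Å (0.07), O3-H3 at 0.99 Å (0.76), O3-O1 at 1.45 Å (0.92).

Where does the transition state lie? The transition state comes at 47% of the stretch of the path in which the bonds change. The blind forecast that the transition state would be early holds: the four forming and breaking bonds have made 28% of their change in bond order at the transition state, on average: by that measure (under 40% early, over 60% late) it is early; where it lies on the way, in per cent of the stretch, is another measure.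

How high is the pass there? The calculation arrives at a 23.2 kcal/mol barrier in electronic energy above the complex of the two partners at ωB97M-V/def2-TZVP//B3LYP-D3(BJ)/def2-SVP in the gas phase. Beside it stands a 16.3 kcal/mol barrier in electronic energy above the complex of the two partners at B3LYP-D3(BJ)/def2-SVP in the gas phase. The blind forecast of 11.0 kcal/mol for the barrier in electronic energy above the complex of the two partners at B3LYP-D3(BJ)/def2-SVP in the gas phase turned out 5.3 kcal/mol too low.

Which moves ahead, O3-O1 or O3-H3? Along the path O3-H3 lags behind O3-O1. And where on the stretch is each of these two half changed? O3-O1 is half changed at 49% of the stretch of the path in which the bonds change, and O3-H3 is half changed at 91% of that stretch.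

On the proton H3, the blind forecast that O3-H3 would change before H3-O4 along the path does not hold: along the path H3-O4 and O3-H3 change together. As for the shape of the whole path, the forecast that the path would run in two stages does not hold: the path has a single stage.

And H3-O4 at the far end of the stretch, what has become of it? At 99% of the stretch of the path in which the bonds change, the electronic energy at B3LYP-D3(BJ)/def2-SVP in the gas phase is 15.9 kcal/mol below the complex of the two partners, with S5-O3 at 1.64 Å (bond order 1.11), H3-O4 at 1.11 Å (0.62), O3-H3 at 1.48 Å (0.23), O3-O1 at 2.31 Å (0.03).

At 99% of that stretch the path is not yet at its end: the energy there lies 29.9 kcal/mol above the minimum at the product end of the path. Over the whole path, the calculation gives a -45.8 kcal/mol reaction energy in electronic energy between the minima at the two ends of the path at B3LYP-D3(BJ)/def2-SVP in the gas phase. The def2-SVP basis is too small for the bonds of oxidised sulfur. With the geometries unchanged, a better level, ωB97M-V/def2-TZVP, gives this step a reaction energy of -56.3 kcal/mol.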